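`COC(OC)[C:9]1=[CH:5][CH2:3][CH2:7]1`

Notes to self. The dimethoxymethyl group sits on C9, one of the two alkene carbons, and its central carbon carries one hydrogen and two methoxy oxygens. The reaction as drawn: `COC(OC)[C:9]1=[CH:5][CH2:3][CH2:7]1>>COC(OC)[C:9]([CH:5]=[CH2:3])=[CH2:7]`. The step drawn here, read from left to right, is an electrocyclic ring opening of a cyclobutene.

Start with the reactant, `COC(OC)[C:9]1=[CH:5][CH2:3][CH2:7]1`. Its ring has four carbons and one double bond. Going round it: C9 is doubly bonded to C5; C5 is singly bonded to C3; C3 is singly bonded to C7; C7 is singly bonded back to C9. C9 carries no hydrogen, and the carbon of the dimethoxymethyl group is bonded to C9 and to no other ring atom. C5, the other alkene carbon, bears one hydrogen. C3 and C7 are the two methylene carbons, with two hydrogens each and no substituent. The group on C9 has C5 and C7 as direct neighbours through C9, and C3 stands across the ring from C9.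

Four bonds change, and all four are ring bonds. C3-C7, the single bond joining the two methylene carbons, breaks. C3-C5 rises to a double bond. C9-C7 rises to a double bond. C5-C9 drops to a single bond. Nothing changes at the oxygens or at the carbon of the dimethoxymethyl group, and every hydrogen stays on its carbon.

The product, `[CH2:3]=[CH:5][C:9](=[CH2:7])C(OC)OC`, is an open-chain diene with its two new double bonds at C3-C5 and C9-C7: C3 and C7 are now terminal methylene carbons, C5 bears one hydrogen, and C9 bears the dimethoxymethyl group.

B3LYP-D3(BJ)/def2-SVP for energies, geometries and harmonic frequencies alike, an ideal gas at 298.15 K and 1 atm; in this class one molecule passes through the saddle point, and barriers count from the reactant at its lowest located minimum. From electronic to Gibbs free energy a barrier adds three changes: zero-point energy, thermal enthalpy, and entropy times minus the temperature. This reaction's barrier: 35.8 kcal/mol in electronic energy, 33.7 kcal/mol in free energy; the correction is -2.1 kcal/mol. The entropy term alone comes to -0.2 kcal/mol: a single molecule keeps its translation and nearly all its rotation on the way to the saddle point. In the 208 reactions counted for this class the median correction is -1.8 kcal/mol, four in five from -2.5 kcal/mol to -1.3 kcal/mol; here it lies inside that range. Taking 1.8 kcal/mol off the electronic barrier of each of these reactions gave the one in free energy to within 0.7 kcal/mol in at least four cases in five: the margin to keep. Here: 35.8 kcal/mol less 1.8 kcal/mol leaves 34.0 kcal/mol, against 33.7 kcal/mol computed: 0.3 kcal/mol apart, inside the margin.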